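`C[C:2]#[N+:3][CH2-:1].C[C:8]#[C:9]C(F)F`

Look at the two partners with me before any energy comes in. On one side you have `[CH2-:1][N+:3]#[C:2]C`: a methyl group on C2, C2 triple-bonded to N3, and N3 joined to a methylene end, C1. On the other side you have a carbon-carbon triple bond between C8 and C9, with a methyl group on C8. Here is the difluoromethyl case as drawn: `C[C:2]#[N+:3][CH2-:1].C[C:8]#[C:9]C(F)F>>C[C:2]1=[N:3][CH2:1][C:8](C)=[C:9]1C(F)F`. And here is the benzyl case: `C[C:2]#[N+:3][CH2-:1].C[C:8]#[C:9]Cc1ccccc1>>C[C:2]1=[N:3][CH2:1][C:8](C)=[C:9]1Cc1ccccc1`.

What has to happen? Two bonds form, C2-C9 and C1-C8. Count round the product and you get a ring of five atoms.

What differs between the two reactions? One thing: the group on C9, difluoromethyl in one member and benzyl in the other. Both methyl groups and the whole of the first partner stay as they are. So the varied group sits directly on an atom that gains a bond, and its neighbour C8 gains the other new bond.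

That leaves you with three questions. How high is the barrier with each group? What happens at the transition state to the bond reaching C9? And what happens to the bond reaching C8?

Now the energies: barriers are counted from the complex of the two partners; unless something else is named they are given in electronic energy, in the gas phase, at ωB97M-V/def2-TZVP//B3LYP-D3(BJ)/def2-SVP. In the calculation, going from the benzyl member to the difluoromethyl member lowers the barrier in electronic energy above the complex of the two partners at ωB97M-V/def2-TZVP//B3LYP-D3(BJ)/def2-SVP in the gas phase by 5.8 kcal/mol, from 14.5 kcal/mol to 8.7 kcal/mol.

Now go to the transition states and take one bond at a time. Start with C2-C9, the bond that reaches the carbon carrying the group. C2-C9 at the transition state of the benzyl member, 2.45 Å, is longer than that bond at the transition state of the difluoromethyl member, 2.41 Å. Then take C1-C8, the bond at the neighbouring carbon. C1-C8 at the transition state of the benzyl member, 2.48 Å, is shorter than that bond at the transition state of the difluoromethyl member, 2.63 Å.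

What do you see if you set the two bonds of one member side by side? C2-C9 at the transition state of the benzyl member, 2.45 Å, and C1-C8, 2.48 Å, are about the same, while C1-C8 at the transition state of the difluoromethyl member, 2.63 Å, is longer than C2-C9, 2.41 Å.

How far has each bond come? You need a measure for that: by bond order is meant the Wiberg bond order in the IAO basis, at B3LYP-D3(BJ)/def2-SVP. At the transition state of the benzyl member, C1-C8 and C2-C9 are about equally far along, and C2-C9 and C1-C8 are about equally far along at the transition state of the difluoromethyl member. Across the pair, the two members are about the same in the share of its change in bond order that C2-C9 has made and the share of its change in bond order that C1-C8 has made, all at the transition state. As for the place on the path, the transition state is early in both members.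

Where does the step end? On the computed path, the reaction energy in electronic energy between the minima at the two ends of the path at ωB97M-V/def2-TZVP//B3LYP-D3(BJ)/def2-SVP in the gas phase for the difluoromethyl member, -95.0 kcal/mol, is lower than that for the benzyl member, -90.6 kcal/mol.

Does the barrier go along with the C1-C8 distance at the transition state?

In this pair the lower barrier in electronic energy above the complex of the two partners at ωB97M-V/def2-TZVP//B3LYP-D3(BJ)/def2-SVP in the gas phase goes with the longer C1-C8 distance at the transition state.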